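Bonds to track in `Fc1ccccc1[C:8]#[N+:4][O-:5].C[C:9]#[C:2]C>>C[c:9]1[c:8](-c2ccccc2F)[n:4][o:5][c:2]1C`: C8-C9 forms and O5-C2 forms. Those two new bonds tie the two reactants into one ring. In `[O-:5][N+:4]#[C:8]c1ccccc1F`, C8 carries the fluorophenyl ring and is drawn triple to N4, which is joined to O5; the formal charges stand on N4 (plus) and O5 (minus). In `C[C:9]#[C:2]C`, C9 and C2 are drawn triple to each other, and each carries a methyl group. Reading around `C[c:2]1[o:5][n:4][c:8](-c2ccccc2F)[c:9]1C` goes C8, N4, O5, C2, C9, then back to C8: a ring of five atoms with no formal charges. The fluorophenyl ring stays on C8, and the methyl groups stay on C9 and C2.

As drawn, from left to right, this step is a 1,3-dipolar cycloaddition of a nitrile oxide to an alkyne.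

Note to self: "the barrier" of this step is several numbers, all correct, so each one goes down with its zero attached. Open questions for these notes. How high is the saddle point between the two reactants and the ring? From which starting point is that height counted? What happens to the number when only the level of theory changes on one fixed set of structures? And what happens when the medium changes?

Height needs a convention: unless the sentence names something else, read every energy as electronic energy at ωB97M-V/def2-TZVP on geometries from B3LYP-D3(BJ)/def2-SVP in the gas phase and every barrier as measured from the separated molecules. On that footing the calculation has a barrier of 16.7 kcal/mol in electronic energy above the separated molecules at ωB97M-V/def2-TZVP//B3LYP-D3(BJ)/def2-SVP in the gas phase.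

Second question, the zero. Two partners offer two zeros: the separated molecules, and the complex they form at the reactant end of the path, a minimum of its own. The saddle point then carries a barrier of 21.8 kcal/mol in electronic energy above the complex of the two partners at ωB97M-V/def2-TZVP//B3LYP-D3(BJ)/def2-SVP in the gas phase. Now the distance between the two zeros, taken at the level of the geometries. Counted from the complex of the two partners the barrier in electronic energy at B3LYP-D3(BJ)/def2-SVP in the gas phase is 6.8 kcal/mol higher than counted from the separated molecules. One caution: in a basis of this size each partner borrows the other's basis functions once the two are close, which lowers the complex and the transition state by a few kcal/mol against the separated molecules (basis-set superposition).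

Third question: one fixed set of structures, other levels. One set of structures, the saddle point and the minima on both sides as optimised at B3LYP-D3(BJ)/def2-SVP, gives a barrier in electronic energy above the separated molecules in the gas phase of 12.7 kcal/mol at B3LYP-D3(BJ)/def2-SVP, 15.5 kcal/mol at B3LYP-D3(BJ)/def2-TZVP, 16.1 kcal/mol at M06-2X/6-31G(d), 15.7 kcal/mol at PBE0-D3(BJ)/def2-TZVP and 16.7 kcal/mol at ωB97M-V/def2-TZVP. I also want each shift on its own, set against the level of the geometries. Going from B3LYP-D3(BJ)/def2-SVP to B3LYP-D3(BJ)/def2-TZVP//B3LYP-D3(BJ)/def2-SVP, in electronic energy in the gas phase, raises the barrier, counted from the separated molecules, by 2.8 kcal/mol. Going from B3LYP-D3(BJ)/def2-SVP to M06-2X/6-31G(d)//B3LYP-D3(BJ)/def2-SVP, in electronic energy in the gas phase, raises the barrier, counted from the separated molecules, by 3.4 kcal/mol. Going from B3LYP-D3(BJ)/def2-SVP to PBE0-D3(BJ)/def2-TZVP//B3LYP-D3(BJ)/def2-SVP, in electronic energy in the gas phase, raises the barrier, counted from the separated molecules, by 3.0 kcal/mol.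

Last question, the medium, with two solvents and two continuum models for each. Going from the gas phase to a conductor-like polarizable continuum model of acetonitrile at B3LYP-D3(BJ)/def2-SVP, in electronic energy, raises the barrier, counted from the separated molecules, by 1.6 kcal/mol. Beside it, going from the gas phase to the SMD (solvation model based on density) continuum model of acetonitrile at B3LYP-D3(BJ)/def2-SVP, in electronic energy, raises the barrier, counted from the separated molecules, by 2.3 kcal/mol. For the second solvent, going from the gas phase to a conductor-like polarizable continuum model of toluene at B3LYP-D3(BJ)/def2-SVP, in electronic energy, moves the barrier, counted from the separated molecules, by 0.9 kcal/mol: the two values count as about the same. Its other model stands next: going from the gas phase to the SMD (solvation model based on density) continuum model of toluene at B3LYP-D3(BJ)/def2-SVP, in electronic energy, raises the barrier, counted from the separated molecules, by 2.3 kcal/mol.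

Where does the step lead? The ring closure comes with a reaction energy that comes to -78.2 kcal/mol in electronic energy between the minima at the two ends of the path at ωB97M-V/def2-TZVP//B3LYP-D3(BJ)/def2-SVP in the gas phase. The same closure carries a reaction energy that comes to -71.8 kcal/mol in electronic energy between the minima at the two ends of the path at B3LYP-D3(BJ)/def2-SVP in the gas phase.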